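Look first at what hangs on the reacting carbons in `C/[CH:5]=[CH:1]/[CH:2]=[CH2:9].CO/[CH:3]=[CH:7]/C#N>>CO[C@@H:3]1[C@@H:5](C)[CH:1]=[CH:2][CH2:9][C@H:7]1C#N`: a methyl group on C5, a methoxy group on C3 and a cyano group on C7, while C9 is a methylene end with no group on it. The step drawn here, read from left to right, is a Diels-Alder reaction.

On the left stand two small open-chain molecules. The diene `C/[CH:5]=[CH:1]/[CH:2]=[CH2:9]` is a run of four carbons, C5, C1, C2 and C9, with double bonds at C1-C5 and C9-C2, and its methyl group is drawn trans across C1-C5. The other molecule, `CO/[CH:3]=[CH:7]/C#N`, is an alkene built on C3 and C7, with the methoxy and cyano groups drawn trans across C7-C3. On the right stands a single molecule, the cyclohexene `CO[C@@H:3]1[C@@H:5](C)[CH:1]=[CH:2][CH2:9][C@H:7]1C#N`, a six-membered carbon ring.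

Two bonds are new on the product side: C9-C7 forms and C5-C3 forms, and these close the ring. C1-C5, C9-C2 and C7-C3 each drop to a single bond, and C2-C1 rises to a double bond, the one double bond of the ring. The three carbons with groups on them now stand in a row in the ring, C5, C3 and C7, each with its configuration drawn, and C9 is a ring methylene next to C7.

Only the level of the energy changes: the geometries are those of B3LYP-D3(BJ)/def2-SVP; a reaction energy is the difference between the separate, relaxed molecules of the two sides; the comparison is of electronic energies in the gas phase. For this step the calculation gives a reaction energy of -27.3 kcal/mol at B3LYP/def2-SVP and of -36.4 kcal/mol at B3LYP-D3(BJ)/def2-SVP: the reaction energy shifts by -9.1 kcal/mol. Among the 4,069 steps counted for this class, the shift has a median of -9.3 kcal/mol, eight of ten from -11.3 kcal/mol to -7.7 kcal/mol; among those counted, this step lies inside that span. Given a further step of the class, the class's rule gives its reaction energy at B3LYP-D3(BJ)/def2-SVP as the one at B3LYP/def2-SVP less 9.3 kcal/mol, usually to within 2.0 kcal/mol, as far as that span reaches from the median; what the margin covers is the shift's spread among the counted steps, not the error of either level. On this step: -27.3 kcal/mol less 9.3 kcal/mol gives -36.6 kcal/mol; the value computed at B3LYP-D3(BJ)/def2-SVP is -36.4 kcal/mol; the difference, 0.2 kcal/mol, is inside the margin.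

How often such an estimate holds was counted on some computed cases of the class; for further cases it may hold less often.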